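Which carbon of the triple bond in `C#CCC#N` takes the sulfur of `C[S:1][OH:7]` when the two molecules add to each other, and what do the two transition states show?

O7-H7 has to break, a new bond has to form from S1 to one carbon of the triple bond, and H7 has to form a new bond to the other carbon. The labelled molecules make the choice plain. In `N#CC[C:4]#[CH:2]` the triple bond links C2, the terminal carbon with one hydrogen of its own, to C4, which carries the chain ending in the cyano group. In `C[S:1][OH:7]` S1 bears a methyl group and O7, and O7 bears H7. S1 can go to either carbon, and that is the fork.

On one branch, `N#CC[C:4]#[CH:2].C[S:1][OH:7]>>C[S@:1](/[CH:2]=[CH:4]/CC#N)=[O:7]`, C2-S1 forms, C4-H7 forms and O7-H7 breaks, and C4-C2 and S1-O7 are drawn as double bonds in the product, `C[S@@](=O)/C=C/CC#N`. This branch is the sulfur at less substituted carbon path. On the other branch, `N#CC[C:4]#[CH:2].C[S:1][OH:7]>>C[S@@:1]([C:4](CC#N)=[CH2:2])=[O:7]`, C4-S1 forms, C2-H7 forms and O7-H7 breaks, and C2-C4 and S1-O7 are drawn as double bonds in `[CH2:2]=[C:4](CC#N)[S@:1](C)=[O:7]`, with a methylene end at C2. This branch is the sulfur at more substituted carbon path. In each product, O7 and the methyl group stay on S1.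

Three questions stand open. How far has each bond come at each transition state? What barrier does each path have? Which of the two paths comes out favoured in the calculation?

Begin with the branch that takes S1 to C2. The optimised structure has C4-H7 at 1.55 Å and C2-S1 at 2.34 Å and O7-H7 at 1.10 Å at the transition state of the sulfur at less substituted carbon path. To judge progress along these bonds, note that the bond orders are of Wiberg's kind, in the IAO basis, at B3LYP-D3(BJ)/def2-SVP. Among the two new bonds, C2-S1 is further along than C4-H7 at the transition state of the sulfur at less substituted carbon path. Set beside the breaking bond, the picture is this: at the transition state of the sulfur at less substituted carbon path, C2-S1 is further along than O7-H7. As for the two bonds to H7, O7-H7 and C4-H7 are about equally far along at the transition state of the sulfur at less substituted carbon path.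

Now the branch that takes S1 to C4. Its saddle point has C2-H7 at 1.50 Å and C4-S1 at 2.34 Å and O7-H7 at 1.13 Å at the transition state of the sulfur at more substituted carbon path. For the two bonds to H7 on this branch, at the transition state of the sulfur at more substituted carbon path, O7-H7 and C2-H7 are about equally far along.

Where do these saddle points stand on their paths? The transition state is early in both paths.

How high do the two saddle points lie? For the energies that come next, unless something else is named, an energy here is an electronic energy at ωB97M-V/def2-TZVP on geometries from B3LYP-D3(BJ)/def2-SVP in the gas phase and a barrier is counted from the separated molecules. In the calculation, from the sulfur at less substituted carbon path to the sulfur at more substituted carbon path the barrier in electronic energy above the separated molecules at ωB97M-V/def2-TZVP//B3LYP-D3(BJ)/def2-SVP in the gas phase goes down by 2.1 kcal/mol, from 12.7 kcal/mol to 10.6 kcal/mol. The verdict on the fork is plain: the sulfur at more substituted carbon path is favoured over the sulfur at less substituted carbon path, of the paths computed.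

Each branch ends in its own product. Forming `C[S@@](=O)/C=C/CC#N` comes with a reaction energy of -34.6 kcal/mol in electronic energy between the separate, relaxed molecules of the two sides at ωB97M-V/def2-TZVP//B3LYP-D3(BJ)/def2-SVP in the gas phase on the sulfur at less substituted carbon path. Forming `C=C(CC#N)[S@](C)=O` comes with a reaction energy of -33.6 kcal/mol in electronic energy between the separate, relaxed molecules of the two sides at ωB97M-V/def2-TZVP//B3LYP-D3(BJ)/def2-SVP in the gas phase on the sulfur at more substituted carbon path.

What sets the two transition states apart? On three measures, the two paths are about the same in the O7-H7 distance, the mean share of their change in bond order that the three forming and breaking bonds have made and the synchronicity, all at the transition state. The distinction lies in the carbons themselves: S1 meets C2 and H7 meets C4 on one branch, and the roles of the two carbons are swapped on the other. The bond from carbon to H7 stands as C4-H7 at 1.55 Å at the transition state of the sulfur at less substituted carbon path, and its counterpart as C2-H7 at 1.50 Å at the transition state of the sulfur at more substituted carbon path.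

Beside these barriers stands a second pair, taken at the level of the geometries: the barrier in electronic energy above the separated molecules at B3LYP-D3(BJ)/def2-SVP in the gas phase on the sulfur at less substituted carbon path, 7.1 kcal/mol, is higher than that on the sulfur at more substituted carbon path, 4.5 kcal/mol.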